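Bonds to track in `O=[C:4]1[CH2:5][C@@H:2](c2ccccc2Cl)[O:3]1>>O=[C:4]=[CH2:5].Clc1ccccc1[CH:2]=[O:3]`: C5-C2 breaks, O3-C4 breaks, C5-C4 rises to a double bond and C2-O3 rises to a double bond.

The step drawn here, read from left to right, is a [2+2] cycloreversion of a beta-lactone to a ketene and a carbonyl compound.

The reactant `O=[C:4]1[CH2:5][C@@H:2](c2ccccc2Cl)[O:3]1` is a four-membered ring: read it round as C4, C5, C2, O3 and back to C4. C4 is the carbonyl carbon, with its exocyclic oxygen double-bonded to it. C5 is a plain methylene. C2 carries one hydrogen and an ortho-chlorophenyl ring, and it's the one stereocentre drawn. O3 is the ester oxygen, bridging C2 and C4.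

On the right, note the two fragments. The ketene `[CH2:5]=[C:4]=O` has C4 as its middle carbon, doubly bonded to the methylene end C5 and to the carbonyl oxygen. The aldehyde `[O:3]=[CH:2]c1ccccc1Cl` has C2 as its formyl carbon, doubly bonded to O3, and the chlorine stands ortho to the aromatic carbon bearing C2.

A barrier is counted from the reactant at its lowest located minimum; the geometries are those optimised in the gas phase, and a solvent model enters by single-point energies on them; all barriers rest on electronic energies from B3LYP-D3(BJ)/def2-SVP. This step's barrier is 47.1 kcal/mol in a conductor-like polarizable continuum model of acetonitrile and 48.0 kcal/mol in the SMD (solvation model based on density) continuum model of acetonitrile; that makes a shift of +0.9 kcal/mol. Looking at all 167 counted steps of this class, the barrier shifts by a median of +0.5 kcal/mol, in eight of ten steps by +0.3 kcal/mol to +0.8 kcal/mol; this step, itself counted, lies above that span. With a further step of the class in view, add 0.5 kcal/mol to the value in the conductor-like model of acetonitrile, and the result estimates that step's barrier in the SMD model of acetonitrile, plus or minus 0.3 kcal/mol (so far does the span reach from its median); the margin tells how well the one model's barrier can stand in for the other's, nothing on either model's accuracy; the margin of this class is larger than half of its median shift (0.3 kcal/mol against 0.5 kcal/mol): in eight of ten counted steps the barrier shifts the same way, by +0.3 kcal/mol at one end and +0.8 kcal/mol at the other. With this step's own numbers the rule reads 47.1 kcal/mol plus 0.5 kcal/mol, or 47.6 kcal/mol, beside 48.0 kcal/mol computed in the SMD model of acetonitrile, and that leaves 0.4 kcal/mol, outside the margin; the barrier in the conductor-like model of acetonitrile, left as it is, lies 0.9 kcal/mol from the value computed in the SMD model of acetonitrile. On the same geometries the more reliable ωB97M-V/def2-TZVP puts this step's gas-phase barrier 7.4 kcal/mol higher than B3LYP-D3(BJ)/def2-SVP does.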